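What is actually drawn? The reaction is `CCC[C:9](C)([CH3:3])[Se@@:7](C)=[O:4]>>CCC[C:9](C)=[CH2:3].C[Se:7][OH:4]`. C9 carries a propyl chain, a methyl group, the methyl carbon C3 and the selenium Se7. Se7 in turn bears a methyl group of its own and is double-bonded to O4. H3 sits on C3, next to the carbon that holds selenium. Comparing the two sides settles what must change: H3-C3 breaks, H3-O4 forms and C9-Se7 breaks, while C3-C9 rises to a double bond. The step drawn here, read from left to right, is a selenoxide syn elimination.

What could be said of the energy from the structures alone? The forecaster reasoned that O4 was strongly basic and that C9-Se7 was long and weak. It argued that alkyl substitution at C9 should help the new double bond. Against this, the forecaster judged a methyl group the least activated source of H3. It expected the disubstituted alkene to offer less help than a more substituted one would. For the overall energy change, the forecaster expected a favourable step. It reasoned that the selenium-oxygen double bond, C9-Se7 and H3-C3 would be traded for H3-O4, a carbon-carbon pi bond and a weaker selenium-oxygen single bond.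

None of that is a number yet, and a number needs a convention. The setting, unless another is named: electronic energy, ωB97M-V/def2-TZVP//B3LYP-D3(BJ)/def2-SVP, the gas phase, with a barrier measured from the reactant at its lowest located minimum.

How high is the saddle point, then? The calculation finds a barrier of 24.6 kcal/mol at ωB97M-V/def2-TZVP//B3LYP-D3(BJ)/def2-SVP in the gas phase, in electronic energy, above the reactant at its lowest located minimum. The blind forecast of 22.0 kcal/mol for the barrier in electronic energy above the reactant at its lowest located minimum at ωB97M-V/def2-TZVP//B3LYP-D3(BJ)/def2-SVP in the gas phase was 2.6 kcal/mol too low.

Is that the only figure one can quote for this saddle point? The next entry is a barrier of 21.3 kcal/mol at ωB97M-V/def2-TZVP//B3LYP-D3(BJ)/def2-SVP in the gas phase, in electronic energy with zero-point energy, above the reactant at its lowest located minimum. Beside it stands a barrier of 21.1 kcal/mol at ωB97M-V/def2-TZVP//B3LYP-D3(BJ)/def2-SVP in the gas phase, in enthalpy, above the reactant at its lowest located minimum. Then comes a barrier of 21.1 kcal/mol at ωB97M-V/def2-TZVP//B3LYP-D3(BJ)/def2-SVP in the gas phase, in free energy (harmonic, 1 atm), above the reactant at its lowest located minimum.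

What about the softest vibrations? The treatment of low modes after Grimme gives each vibration an entropy between that of a harmonic oscillator and that of a free rotor, closer to the rotor the softer the vibration, and it leaves zero-point energy and enthalpy harmonic. That treatment brings a barrier of 21.3 kcal/mol at ωB97M-V/def2-TZVP//B3LYP-D3(BJ)/def2-SVP in the gas phase, in free energy (low modes after Grimme, 1 atm), above the reactant at its lowest located minimum.

Does the standard state matter? Here the entry is a barrier of 21.1 kcal/mol at ωB97M-V/def2-TZVP//B3LYP-D3(BJ)/def2-SVP in the gas phase, in free energy (harmonic, 1 M), above the reactant at its lowest located minimum. Its low-mode counterpart is a barrier of 21.3 kcal/mol at ωB97M-V/def2-TZVP//B3LYP-D3(BJ)/def2-SVP in the gas phase, in free energy (low modes after Grimme, 1 M), above the reactant at its lowest located minimum.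

From where is the climb counted? The minimum at the reactant end of the path is a starting point of its own, and from it the calculation has a barrier of 24.6 kcal/mol at ωB97M-V/def2-TZVP//B3LYP-D3(BJ)/def2-SVP in the gas phase, in electronic energy, above the minimum at the reactant end of the path.

Where does the step lead? The path has a reaction energy of -5.2 kcal/mol at ωB97M-V/def2-TZVP//B3LYP-D3(BJ)/def2-SVP in the gas phase, in electronic energy, between the minima at the two ends of the path. The geometry method gives a reaction energy of -7.4 kcal/mol at B3LYP-D3(BJ)/def2-SVP in the gas phase, in electronic energy, between the minima at the two ends of the path. The full reaction has a reaction energy of 1.5 kcal/mol at ωB97M-V/def2-TZVP//B3LYP-D3(BJ)/def2-SVP in the gas phase, in electronic energy, between the separate, relaxed molecules of the two sides. The blind forecast of -8.0 kcal/mol for the reaction energy in electronic energy between the separate, relaxed molecules of the two sides at ωB97M-V/def2-TZVP//B3LYP-D3(BJ)/def2-SVP in the gas phase was 9.5 kcal/mol too low.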